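`[CH:1]([c:8]1nc2[c:10]([cH:9]cc(C(=O)O)c2)[n:7]1-[c:4]1[c:5]([OH:6])c(OC)cc[cH:3]1)(C)C`

We write the neighbours of N7-C4 on the board first, and the whole molecule with them: `[CH:1]([c:8]1nc2[c:10]([cH:9]cc(C(=O)O)c2)[n:7]1-[c:4]1[c:5]([OH:6])c(OC)cc[cH:3]1)(C)C`. Next to the axis, C8 bears a branched alkyl carbon, C10 belongs to a fused ring, C5 bears a hydroxy group and C3 bears a hydrogen. Let us read outward from there. N7 is a ring nitrogen of a benzimidazole, and C8 sits between N7 and the other nitrogen of that five-membered ring. The alkyl group on C8 is an isopropyl group, and H1 is the hydrogen on its central carbon. OrbMol v2 (a neural network potential) produced both geometries and energies. Back to the drawing, then. H9 sits on the ring carbon bonded to C10, and a carboxylic acid stands on the benzo ring, opposite C10. C4 belongs to a benzene ring, where O6 is the hydroxy oxygen, the carbon after C5 carries a methoxy group, and H3 sits on C3. What happens here is the passage of two joined aromatic rings through a common plane. The board gives us start and end drawn alike, with every bond kept, and it leaves the path open. Which atoms line up as the rings pass each other? How far do the ring planes swing? Which atoms come nearest each other on the way? Does the axis stretch, and does the angle at N7 open? How tall is the barrier, and does either end lie lower? We take these in turn, beginning with the alignment. In the flat form C8 lines up with C3, and C10 with C5. Now we follow the ring planes through the points. In the starting form the angle between the two ring planes is about 75°, at the top of the barrier 11°, in the final form about 70°. At the top of the barrier the torsion C8-N7-C4-C5 comes to 168°. The contacts come next on our list. Where C8 passes C3, the nearest approach is H1···H3 at 1.75 Å. At the top of the barrier, where C10 meets C5, H9···O6 is down to 2.04 Å. We turn to the bond that carries the motion and to its surroundings at N7. N7-C4 runs from 1.42 Å through 1.44 Å at the top of the barrier to 1.42 Å. The angle C10-N7-C4 moves from 126° in the starting form to 129° at the top of the barrier and to 126° in the final form. Before the energies go up, we note the reference behind the calculation. The potential imitates ωB97M-V in def2-TZVPD. We write the energy column beside the geometries. The measure is gas-phase electronic energy, from the first minimum. We read off a barrier of 24.7 kcal/mol for this passage. The path was followed from a single starting conformer. The end minus the start is 0.7 kcal/mol, too little to call one the lower. We finish with the other sense of turning. The passage with C8 facing C5 was not computed.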